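Begin with what is drawn: `CC1(C)[C@H:5]2C[C@@H](NCc3c(ccs3)CCCC)[C@H](C)[C@@H]1C2.c1c2C(=O)[N:3](C(=O)c2ccc1)[O:9]>>CC1(C)[C@@H]2[C@H]([C@@H](C[C:5]1C2)NCc1c(CCCC)ccs1)C.[N:3]1(C(c2ccccc2C1=O)=O)[OH:9]`. The left side holds two molecules. The substrate is a thiophene ring with a butyl chain on one carbon and, on the next carbon, a methylene group tied to an amine nitrogen. That nitrogen sits on a bridged carbon frame made of a six-membered ring and a four-membered ring, and one carbon of the frame carries two methyl groups. C5, bonded to three carbons, carries H5. The second molecule, the phthalimide oxyl, has a benzene ring fused to a five-membered ring, with two carbonyl groups flanking N3. N3 carries O9, which is drawn as a radical with no hydrogen. On the right, C5 has lost H5 and O9 carries it. So C5-H5 breaks and H5-O9 forms.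

The drawing shows a hydrogen atom transfer to the phthalimide N-oxyl radical.

The forecaster was shown the drawings, the bonds that change, the method and the questions, but no number. The forecaster reasoned that the oxygen-hydrogen bond made here would be fairly weak, but mistakenly put this down to two carbonyl groups destabilising the radical, an effect that in fact strengthens the bond. It argued that this bond could not repay a normal carbon-hydrogen bond. A tertiary centre would usually help, but the forecaster judged that the bicycle would resist the flattening such a radical wants. The forecaster expected the amine and thienyl groups to be too remote from C5 to offer the electrophilic oxyl more than modest help. The step should be uphill, and the barrier should also carry the contact lost between the partners. An uphill step should have a late transition state, with H5 somewhat closer to O9 than to C5. From this the forecaster guessed a barrier and a distance for each of C5-H5 and H5-O9.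

Now to the calculation: the scale is gas-phase electronic energy, from the two partners' complex. Behind energies and structures stands a neural network potential named OrbMol v2. The potential approximates ωB97M-V/def2-TZVPD. Every electronic energy carries a correction from a small network taught on similar steps at the potential's target DFT level.

This step has a 23.4 kcal/mol barrier. The blind forecast of 20.0 kcal/mol for the barrier lay 3.4 kcal/mol too low. Next comes an energy change of 17.6 kcal/mol between the two end minima, with the products together as one complex. The barrier starts from one conformer and arrangement of the partners, and a lower one may exist.

Then the geometry. The oxyl's own bond shows N3-O9 measuring 1.25 Å at the start of the path, an N3-O9 distance of 1.33 Å at the saddle point and an N3-O9 distance of 1.36 Å at the end of the path.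

Take the bond that breaks. The substrate has C5-H5 measuring 1.09 Å at the reactant end of the path, and the saddle point has C5-H5 measuring 1.32 Å in the transition state. The guess of 1.33 Å for C5-H5 ended up 0.01 Å too long.

On the oxygen side, the hydroxy product has an H5-O9 distance of 0.99 Å at the product end of the path, and the saddle point has H5-O9 measuring 1.22 Å at the saddle. The guess of 1.19 Å for H5-O9 proved 0.03 Å too short. Zero-point energy is left out of the electronic energies, while a hydrogen moves in this step.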